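Student: How high is the barrier of this step, and how far does that number differ from one level of theory to another?

Tutor: Start with what the drawing shows, `C1CC(/[C:5](=[O+:7]/[O-:6])[CH:2]2CCC2)C1>>C1CC([C:5]([O:7][OH:6])=[C:2]2CCC2)C1`. On the left, C5 carries an unlabelled cyclobutane ring, C2 and O7. C2 is itself a carbon of a second four-membered ring and holds H2. O7 bears the positive formal charge, and its neighbour O6 is the negatively charged end of the chain. The step drawn here, read from left to right, is a 1,4-shift of a hydrogen from the syn alkyl group of a carbonyl oxide to its end oxygen. Now follow the bonds. H2-C2 breaks and H2-O6 forms. In the same step C2-C5 rises to a double bond and C5-O7 drops to a single bond. The product carries no formal charges, and its chain now runs from C5 through O7 and O6 to H2.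

The saddle point and the minima on both sides were optimised at B3LYP-D3(BJ)/def2-SVP, and each of the other levels is a single point on those geometries. So there are two things to ask. What does going to each other level do to the barrier? And what is the barrier at each level? Unless the sentence names something else, read every energy as electronic energy at B3LYP-D3(BJ)/def2-SVP in the gas phase and every barrier as measured from the reactant at its lowest located minimum.

Take the shifts one level at a time, beginning with a level that has both its own functional and its own basis set. In the calculation, from B3LYP-D3(BJ)/def2-SVP to M06-2X/def2-TZVP//B3LYP-D3(BJ)/def2-SVP the barrier, counted from the reactant at its lowest located minimum, rises by 1.9 kcal/mol; both barriers are in electronic energy in the gas phase. The next level keeps the basis set of the geometry's own level: from B3LYP-D3(BJ)/def2-SVP to PBE0-D3(BJ)/def2-SVP//B3LYP-D3(BJ)/def2-SVP the barrier, counted from the reactant at its lowest located minimum, falls by 1.7 kcal/mol; both barriers are in electronic energy in the gas phase. The third level brings another functional and a basis set from another family: from B3LYP-D3(BJ)/def2-SVP to ωB97X-D/6-311+G(d,p)//B3LYP-D3(BJ)/def2-SVP the barrier, counted from the reactant at its lowest located minimum, rises by 3.1 kcal/mol; both barriers are in electronic energy in the gas phase.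

Now for the barriers themselves, in the same order of levels, with the geometry's own level at the head: the barrier in electronic energy above the reactant at its lowest located minimum in the gas phase, always with the saddle point and the minima on both sides as optimised at B3LYP-D3(BJ)/def2-SVP, comes to 17.0 kcal/mol at B3LYP-D3(BJ)/def2-SVP, 18.9 kcal/mol at M06-2X/def2-TZVP, 15.3 kcal/mol at PBE0-D3(BJ)/def2-SVP and 20.1 kcal/mol at ωB97X-D/6-311+G(d,p).

The second thing to read at each level is the energy of the product against that of the reactant. The calculation gives a reaction energy of -15.0 kcal/mol in electronic energy between the reactant and the product, each at its lowest located minimum at B3LYP-D3(BJ)/def2-SVP in the gas phase. Next in the same order stands a reaction energy of -17.3 kcal/mol in electronic energy between the reactant and the product, each at its lowest located minimum at M06-2X/def2-TZVP//B3LYP-D3(BJ)/def2-SVP in the gas phase. Then comes a reaction energy of -15.5 kcal/mol in electronic energy between the reactant and the product, each at its lowest located minimum at PBE0-D3(BJ)/def2-SVP//B3LYP-D3(BJ)/def2-SVP in the gas phase. The series closes with a reaction energy of -13.4 kcal/mol in electronic energy between the reactant and the product, each at its lowest located minimum at ωB97X-D/6-311+G(d,p)//B3LYP-D3(BJ)/def2-SVP in the gas phase.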